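Groups on the reacting atoms, as drawn: `COC[C:5](=[S:4])[O:8][c:7]1ccccc1>>COC[C:5]([S:4][c:7]1ccccc1)=[O:8]`. As drawn, from left to right, this step is a 1,3 shift of an aryl group from oxygen to sulfur in O-aryl thiono compounds.

C5 is the thiocarbonyl carbon of the reactant: it carries S4 by a double bond, O8 by a single bond, and a methoxymethyl group, joined through its methylene carbon, with the ether oxygen on that methylene. S4 is terminal, bonded to C5 alone. O8 links C5 to C7. C7 is the ipso carbon of an unsubstituted phenyl ring, so it bears no hydrogen and has two ortho ring carbons as neighbours. The reacting atoms make up the chain S4, C5, O8, C7. C7-S4 forms and C7-O8 breaks. C5-S4 drops to a single bond and O8-C5 rises to a double bond. What is new in the product, `COC[C:5](=[O:8])[S:4][c:7]1ccccc1`, is a thioester: C5 now bears O8 as its carbonyl oxygen, and S4 now bears the phenyl ring through C7.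

Geometries from B3LYP-D3(BJ)/def2-SVP; on them electronic energies in the gas phase, barriers from the reactant at its lowest located minimum. 42.1 kcal/mol at B3LYP/def2-SVP, 41.6 kcal/mol at B3LYP-D3(BJ)/def2-SVP: this step's barrier moves by -0.5 kcal/mol between the two. Computed alike, 253 steps of its class show a median move of -0.2 kcal/mol; the middle eight tenths reach from -0.5 kcal/mol to +0.3 kcal/mol: this step lies at the lower edge of that span. Little comes from the class's median move, -0.2 kcal/mol, so look to the allowance; take what B3LYP/def2-SVP gives for the barrier of a next step computed alike, add the class's median, and the result estimates the B3LYP-D3(BJ)/def2-SVP barrier within an allowance of 0.5 kcal/mol: of the steps counted, eight of ten or more bear that out. This step itself: 42.1 kcal/mol at B3LYP/def2-SVP against 41.6 kcal/mol at B3LYP-D3(BJ)/def2-SVP, 0.5 kcal/mol apart; with the median added 41.9 kcal/mol, 0.3 kcal/mol apart: within the allowance. This step is itself among the 253 steps counted.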